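The ring of atoms in which the bonds change can be read from the drawing of this step: `[H]/[N:4]=[NH+:2]\[CH2-:9].N[CH:7]=O>>N[C:7](=O)[CH2:9][NH:2][NH2:4]`. The class of this step gathers steps that start from two molecules, drawn from a public data set and recomputed at one level, in each of which, as here, a carbon-carbon bond forms, a hydrogen-nitrogen bond forms, a carbon-hydrogen bond breaks and a nitrogen-nitrogen double bond becomes a single bond. Membership goes by the changing bonds and by which of them share an atom, not by what else the molecules bear; the largest member has 9 non-hydrogen atoms.

At the transition state that ring holds five atoms: C9, C7, H7, N4 and N2. One molecule, `[H]/[N:4]=[NH+:2]\[CH2-:9]`, is an open chain of three non-hydrogen atoms. N4 carries one hydrogen and is double-bonded to N2. N2 carries one hydrogen and the formal positive charge. C9, the methylene end of the chain, is singly bonded to N2 and carries the formal negative charge. The other molecule, `N[CH:7]=O`, is formamide: C7 carries a doubly bonded oxygen, an amino group and the hydrogen H7. Two bonds form, C9-C7 and N4-H7. C9-C7 joins the methylene end of the chain to the carbonyl carbon of formamide. C7-H7 breaks, and N2-N4 drops to a single bond. In the product, `[NH2:4][NH:2][CH2:9][C:7](N)=O`, C7 bears C9 where H7 stood, N4 bears two hydrogens, and neither N2 nor C9 carries a formal charge.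

The two barriers told here count from the separated molecules; in this class two molecules meet at the saddle point; all at B3LYP-D3(BJ)/def2-SVP in the gas phase, the geometries and harmonic frequencies too. Zero-point energy is what a molecule's vibrations keep at absolute zero; a barrier takes in its change from starting point to saddle point. In electronic energy the barrier is 23.2 kcal/mol, with zero-point energy 22.6 kcal/mol: this step's correction comes to -0.6 kcal/mol. The class is counted over 36 steps: their median correction is -1.1 kcal/mol, and four in five of them fall between -2.0 kcal/mol and -0.4 kcal/mol; the step told here lies inside that range. An estimate for a further step of the class: its electronic barrier with 1.1 kcal/mol taken off, give or take 0.9 kcal/mol; at least four counted steps in five bear that out. Checked on this step itself: 22.1 kcal/mol from the rule, 22.6 kcal/mol from the calculation, a distance of 0.5 kcal/mol, inside the margin.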